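Start with the drawing: `c1ccc([CH:4]=[N+:3]=[N-:5])cc1.c1coc([C:8]#[CH:1])c1>>c1ccc([C@@H:4]2[N:3]=[N:5][CH:1]=[C:8]2c2ccco2)cc1`. What sits on the reacting atoms? On the left, C4 carries a phenyl ring and one hydrogen, and N3 stands between C4 and the end atom N5. In the partner, C8 carries a furan ring, and C1 at the other end of the triple bond carries one hydrogen.

What has to change to reach the right-hand side? You can read it off the drawing. Two bonds form: C4-C8 and N5-C1. C4-N3, drawn double on the left, drops to a single bond. C8-C1, drawn triple on the left, stands double on the right. The phenyl ring stays on C4, and the furan ring stays on C8.

As drawn, from left to right, this step is a 1,3-dipolar cycloaddition of a diazo compound to an alkyne.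

Where do the structures come from? The saddle point and the minima on both sides were optimised at B3LYP-D3(BJ)/def2-SVP, and every other level you meet here is a single point on those geometries. At that saddle point, the reacting atoms C4, N3, N5, C1 and C8 form a ring of five atoms.

Now for the open questions. How high is the barrier to this step? And how far does that number differ from level to level? Before any number, you need the convention: the level is B3LYP-D3(BJ)/def2-SVP in the gas phase, the energies are given in electronic energy and a barrier is counted from the separated molecules, unless something else is named.

Let us take the differences before the barriers, and you will see three single points in turn. Here is the first of them. Going from B3LYP-D3(BJ)/def2-SVP to M06-2X/6-31G(d)//B3LYP-D3(BJ)/def2-SVP, in electronic energy in the gas phase, raises the barrier, counted from the separated molecules, by 2.1 kcal/mol. What about the second single point? Going from B3LYP-D3(BJ)/def2-SVP to PBE0-D3(BJ)/def2-SVP//B3LYP-D3(BJ)/def2-SVP, in electronic energy in the gas phase, moves the barrier, counted from the separated molecules, by 0.5 kcal/mol: the two values count as about the same. And the third? Going from B3LYP-D3(BJ)/def2-SVP to ωB97X-D/6-311+G(d,p)//B3LYP-D3(BJ)/def2-SVP, in electronic energy in the gas phase, raises the barrier, counted from the separated molecules, by 4.1 kcal/mol.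

So what are the barriers themselves? Keep the same order of levels in your head as you read them. Level after level on the same structures (the saddle point and the minima on both sides, from B3LYP-D3(BJ)/def2-SVP), the barrier in electronic energy above the separated molecules in the gas phase reads 10.3 kcal/mol at B3LYP-D3(BJ)/def2-SVP, 12.4 kcal/mol at M06-2X/6-31G(d), 9.8 kcal/mol at PBE0-D3(BJ)/def2-SVP and 14.4 kcal/mol at ωB97X-D/6-311+G(d,p).

Now turn to the two ends of the step, the separate molecules on the left and the product on the right. What lies between them? Begin with the level of the geometries, where the calculation gives a -53.6 kcal/mol reaction energy in electronic energy between the separate, relaxed molecules of the two sides at B3LYP-D3(BJ)/def2-SVP in the gas phase. The first single point brings a -58.7 kcal/mol reaction energy in electronic energy between the separate, relaxed molecules of the two sides at M06-2X/6-31G(d)//B3LYP-D3(BJ)/def2-SVP in the gas phase. Next comes a -62.1 kcal/mol reaction energy in electronic energy between the separate, relaxed molecules of the two sides at PBE0-D3(BJ)/def2-SVP//B3LYP-D3(BJ)/def2-SVP in the gas phase. The third single point closes the series with a -57.6 kcal/mol reaction energy in electronic energy between the separate, relaxed molecules of the two sides at ωB97X-D/6-311+G(d,p)//B3LYP-D3(BJ)/def2-SVP in the gas phase.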